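`CC(=O)[C:1]1=[C:10](C(C)(C)C)[O:9][C:7](=[O:4])[C:5]1=[O:8]>>CC(=O)[C:1]([C:10](C(C)(C)C)=[O:9])=[C:5]=[O:8].[C-:7]#[O+:4]`

`CC[C:1]1=[C:10](C(C)(C)C)[O:9][C:7](=[O:4])[C:5]1=[O:8]>>CC[C:1]([C:10](C(C)(C)C)=[O:9])=[C:5]=[O:8].[C-:7]#[O+:4]`

One class holds both reactions shown: taken from left to right as drawn, either one is a loss of carbon monoxide from a furan-2,3-dione to an alpha-oxoketene.

One group on C1 separates the two structures: the acetyl member carries an acetyl group there, the ethyl member an ethyl group. The left-hand side of each reaction is a single molecule built on a five-membered ring. That ring runs through C1, C10, O9, C7 and C5, with O4 on C7, O8 on C5 and a double bond between C1 and C10. The right-hand side holds two molecules: carbon monoxide, made up of C7 and O4, and an open-chain alpha-oxoketene. Two bonds of the ring break, O9-C7 and C7-C5, and the ring opens. C1-C10 drops to a single bond, while C5-C1 rises to a double bond and O9-C10 rises to a double bond. C7-O4, drawn double on the left-hand side, is drawn triple on the right-hand side. The changed group is bonded to C1 on both sides, so it sits directly on an atom whose bonds change. On the left-hand side, C1 is the ring carbon between C10 and C5; on the right-hand side, it is the open-chain carbon joining C10 to the ketene carbon C5. The atom of the group bonded to C1 is a carbonyl carbon in the acetyl member and a methylene carbon in the ethyl member.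

Gas phase and electronic energy are common to the four reaction energies; which member has the lower, that is the more negative, reaction energy is said only for differences above 1.0 kcal/mol; a reaction energy is, for both members, the difference between the separate, relaxed molecules of the two sides, left-hand side subtracted from right-hand side; at neither level is a structure relaxed again: reactants and products stand as optimised at B3LYP-D3(BJ)/def2-SVP.

At B3LYP-D3(BJ)/def2-SVP the reaction energy of the acetyl member is 20.8 kcal/mol and that of the ethyl member 21.8 kcal/mol: a difference of 1.0 kcal/mol, too close to call.

The acetyl member has a reaction energy of 13.1 kcal/mol at B3LYP-D3(BJ)/def2-TZVP, the ethyl member one of 15.2 kcal/mol, so that the acetyl member lies 2.1 kcal/mol lower.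

Subtracting the acetyl member's reaction energy from the ethyl member's gives the energy of a formal exchange: the ethyl member's reaction forwards, the acetyl member's backwards.

From B3LYP-D3(BJ)/def2-SVP to B3LYP-D3(BJ)/def2-TZVP, -7.7 kcal/mol is the shift of the acetyl member's reaction energy and -6.6 kcal/mol that of the ethyl member's; the difference between the two changes by 1.1 kcal/mol, from +1.0 kcal/mol to +2.1 kcal/mol.

For 345 pairs from 238 reactions of the class, this change of level shifts a reaction energy by 6.5 kcal/mol and the difference within a pair by 0.3 kcal/mol, median sizes; in eight pairs out of ten the difference changes by at most 0.7 kcal/mol; of 200 pairs with a lower member at B3LYP-D3(BJ)/def2-SVP, that member is still the lower at B3LYP-D3(BJ)/def2-TZVP in 190, the other one in none, and the call is too close in 10; this pair was itself counted.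

If the pair is a new one of this class, the difference at B3LYP-D3(BJ)/def2-TZVP can be put equal to the one at B3LYP-D3(BJ)/def2-SVP, a rule that is off by 0.7 kcal/mol or less eight times out of ten; the lower member stays the lower in 190 of 200 pairs that can be ranked; for a single reaction energy the median shift is 6.5 kcal/mol, two times the difference's 0.3 kcal/mol or more; agreement between the two settings is counted; the accuracy of either level is a separate matter.

This pair's own difference changes by 1.1 kcal/mol between the two settings, outside the rule's 0.7 kcal/mol; no ranking can be given at B3LYP-D3(BJ)/def2-SVP; at B3LYP-D3(BJ)/def2-TZVP the acetyl member is the lower.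

How often such an estimate holds was counted on some computed cases of the class; for further cases it may hold less often.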